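Start with what is drawn, and trust nothing beyond it yet. `COc1ccccc1[C@@H:7]1[CH:9]=[CH:1][CH2:5][S:8]1(=O)=O` and `CC(C)C[C@H:7]1[CH:9]=[CH:1][CH2:5][S:8]1(=O)=O` are both five-membered rings of C7, C9, C1, C5 and S8, with two oxygens on S8 and a double bond between C9 and C1. C5 is an unsubstituted methylene. C7 carries the one group that differs: a 2-methoxyphenyl ring in one member, an isobutyl chain in the other. Both C7-S8 and C5-S8 break, and sulfur dioxide leaves. C7-C9 and C1-C5 rise to double bonds, and C9-C1 drops to a single bond. The varied group therefore sits directly on an atom that loses a bond.

What should such a group do? The forecaster pictured C7 turning from tetrahedral to planar in the transition state. The forecaster reasoned that an aryl ring would conjugate with the π system developing at C7. An isobutyl group should offer no extended conjugation. The forecaster judged that the aryl ring would help the transition state more than the reactant. The forecaster expected the 2-methoxyphenyl member to have the lower barrier and put a figure on the gap.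

What follows is electronic energy at ωB97M-V/def2-TZVP on geometries from B3LYP-D3(BJ)/def2-SVP in the gas phase wherever nothing else is named, with each barrier counted from the reactant at its lowest located minimum. As to direction, the blind forecast that the 2-methoxyphenyl member would have the lower barrier holds: the barrier in electronic energy above the reactant at its lowest located minimum at ωB97M-V/def2-TZVP//B3LYP-D3(BJ)/def2-SVP in the gas phase for the isobutyl member, 32.2 kcal/mol, is higher than that for the 2-methoxyphenyl member, 29.4 kcal/mol. The blind forecast of 3.0 kcal/mol for the gap by which the 2-methoxyphenyl member would lie below the other, both barriers taken in electronic energy above the reactant at its lowest located minimum at ωB97M-V/def2-TZVP//B3LYP-D3(BJ)/def2-SVP in the gas phase, came out 0.2 kcal/mol too large, which counts as a hit. What, then, is the gap itself? The barrier in electronic energy above the reactant at its lowest located minimum at ωB97M-V/def2-TZVP//B3LYP-D3(BJ)/def2-SVP in the gas phase of the isobutyl member lies 2.8 kcal/mol above that of the 2-methoxyphenyl member.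

An energy gap alone says nothing about the saddle points, so those have to be examined next. The charges are IAO charges and the bond orders are of Wiberg's kind, in the IAO basis, at B3LYP-D3(BJ)/def2-SVP. How does the bond on the substituted carbon stand against the one on the methylene? C7-S8 is further along than C5-S8 at the transition state of the 2-methoxyphenyl member. How much of the breaking has happened overall? The mean share of their change in bond order that the two breaking bonds have made at the transition state of the isobutyl member, 53%, is larger than that at the transition state of the 2-methoxyphenyl member, 46%. How evenly do the two bonds change? The synchronicity at the transition state of the isobutyl member, 0.84, is larger than that at the transition state of the 2-methoxyphenyl member, 0.71.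

The atoms come next, beginning with the carbon that bears the group. The charge on C7 at the transition state of the 2-methoxyphenyl member, -0.15 e, and that at the transition state of the isobutyl member, -0.13 e, are about the same. At the methylene end, the calculation has -0.37 e on C5 at the transition state of the 2-methoxyphenyl member beside -0.35 e on C5 at the transition state of the isobutyl member. For the atom that leaves, the charge on S8 at the transition state of the 2-methoxyphenyl member, 1.55 e, is more positive than that at the transition state of the isobutyl member, 1.51 e.

Where on the path do these saddle points stand? The transition state is central in both members. And where does the step end? The reaction energy in electronic energy between the separate, relaxed molecules of the two sides at ωB97M-V/def2-TZVP//B3LYP-D3(BJ)/def2-SVP in the gas phase for the isobutyl member, 17.1 kcal/mol, is higher than that for the 2-methoxyphenyl member, 15.6 kcal/mol.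

One check remains: what does the geometry's own method give for the two barriers? The barrier in electronic energy above the reactant at its lowest located minimum at B3LYP-D3(BJ)/def2-SVP in the gas phase for the 2-methoxyphenyl member, 16.0 kcal/mol, is lower than that for the isobutyl member, 19.2 kcal/mol.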